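Which groups sit on the reacting atoms? In the diene `[CH2:7]=[CH:3][CH:2]=[CH2:1]` the four carbons run C1, C2, C3, C7, and none of them carries anything but hydrogen. The partner `C=CC(=O)[CH:4]=[CH2:6]` is a ketone with a vinyl group on each side of its carbonyl. One of these vinyl groups reacts: C4 is bonded directly to the carbonyl carbon, and C6 is the methylene end next to it, with no group of its own. The other vinyl group stands on the far side of the carbonyl, and none of its bonds changes in this reaction.

Which bonds change? The reaction to follow is `[CH2:7]=[CH:3][CH:2]=[CH2:1].C=CC(=O)[CH:4]=[CH2:6]>>C=CC(=O)[C@H:4]1[CH2:1][CH:2]=[CH:3][CH2:7][CH2:6]1`. Two bonds form, C7-C6 and C1-C4. C3-C2 rises to a double bond, while C7-C3, C2-C1 and C6-C4 each drop to a single bond. The product `C=CC(=O)[C@H:4]1[CH2:1][CH:2]=[CH:3][CH2:7][CH2:6]1` is a cyclohexene, a ring of six carbons with the ketone group on C4.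

Where, then, is the fork? The two rival paths make and break the very same bonds, and they end in the same product. They go by two names: one is the exo path, the other the endo path. On each path the reacting atoms form a ring of six atoms at the transition state, and on each the carbonyl group is s-cis to the reacting double bond beside it.

What might set them apart, judging from the structures alone? The forecaster pictured the carbonyl carbon lying over C2 and C3 on the endo path. It reasoned that the pi system of the carbonyl could then interact with that central pair of the diene. It thought that the exo path would lose this interaction and get nothing in return. The forecaster expected that the endo path would have the lower barrier.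

Unless something else is named, an energy here is an electronic energy at ωB97M-V/def2-TZVP on geometries from B3LYP-D3(BJ)/def2-SVP in the gas phase, and a barrier is counted from the separated molecules. As for the barriers, the blind forecast that the endo path would have the lower barrier does not hold: the barrier in electronic energy above the separated molecules at ωB97M-V/def2-TZVP//B3LYP-D3(BJ)/def2-SVP in the gas phase on the exo path, 15.5 kcal/mol, and that on the endo path, 14.7 kcal/mol, are about the same.

How wide is the gap between the paths? The barrier in electronic energy above the separated molecules at ωB97M-V/def2-TZVP//B3LYP-D3(BJ)/def2-SVP in the gas phase of the endo path and that of the exo path lie 0.8 kcal/mol apart, which counts as about the same. The endo path and the exo path lie too close to name a winner.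

What about the far end of each path? Both run from the same two molecules to the same product. The reaction energy in electronic energy between the separate, relaxed molecules of the two sides at ωB97M-V/def2-TZVP//B3LYP-D3(BJ)/def2-SVP in the gas phase on the exo path, -46.8 kcal/mol, and that on the endo path, -46.8 kcal/mol, are about the same.

How far have the bonds come at the transition states? By bond order is meant the Wiberg bond order in the IAO basis, by charge the IAO charge, at B3LYP-D3(BJ)/def2-SVP. The position of each saddle point along its path comes next. The transition state is early in both paths.

Do the two forming bonds keep pace? C7-C6 and C1-C4 form in the same step on each path. Take the exo path. At the exo transition state, C1-C4 is less advanced than C7-C6. Now the endo path. C7-C6 is further along than C1-C4 at the endo transition state.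

What else can be set side by side at the two saddle points? The four carbons that enter the new bonds are C7, C1, C6 and C4. The two paths are about the same in the mean share of their change in bond order that the two forming bonds have made, the charge on C7, the charge on C1, the charge on C6, the charge on C4 and the synchronicity, all at the transition state.

One last pair of numbers remains. The method that supplied the geometries yields barriers of its own. The barrier in electronic energy above the separated molecules at B3LYP-D3(BJ)/def2-SVP in the gas phase on the exo path, 8.9 kcal/mol, and that on the endo path, 8.0 kcal/mol, are about the same.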